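`C[C:9]([CH3:8])=[CH:3][CH-:1][N+:10]#[C:4]c1ccc(Br)cc1`

Which of the bonds H8-C4 and H8-C8 forms, and which breaks, in `C[C:9]([CH3:8])=[CH:3][CH-:1][N+:10]#[C:4]c1ccc(Br)cc1>>C[C:9](=[CH2:8])/[CH:3]=[CH:1]\[N:10]=[CH:4]\c1ccc(Br)cc1`?

As drawn, from left to right, this step is a [1,6] shift of hydrogen from a methyl group, cis to the dipole on the far carbon of the vinyl group, to the nitrile carbon of a C-vinyl nitrile ylide, giving a 2-azatriene.

H8-C8 breaks and H8-C4 forms. H8 starts on C8, one of the two methyl groups on C9, and ends on C4.

What does the reactant carry at its reacting atoms? C8 is a methyl carbon with three hydrogens. C9 holds C8, the other methyl group and a double bond to C3. C3 bears one hydrogen and is joined by a single bond to C1. C1 bears one hydrogen and the formal negative charge. N10 bears the formal positive charge and a triple bond to C4, and C4 carries a para-bromophenyl group and no hydrogen.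

What is new in the product? C8-C9 rises to a double bond, which makes C8 a methylene end. C9-C3 drops to a single bond. C3-C1 rises to a double bond, drawn with C9 and N10 cis. N10 now has a double bond to C4, which bears the former H8 and the aryl group, and the formal charges are gone.

Electronic energies in the gas phase, barriers from the reactant at its lowest located minimum; both levels on geometries from B3LYP-D3(BJ)/def2-SVP. This step's barrier reads 12.5 kcal/mol at B3LYP-D3(BJ)/def2-SVP and 15.4 kcal/mol at ωB97M-V/def2-TZVP, a move by +2.9 kcal/mol. That move has a median of +2.8 kcal/mol in its class (166 steps computed alike) and runs from +2.0 kcal/mol to +3.6 kcal/mol in eight of ten: this step lies inside that span. For a next step computed alike, put the ωB97M-V/def2-TZVP barrier at the B3LYP-D3(BJ)/def2-SVP barrier plus the class's median, allowance 0.8 kcal/mol: the sum lay that near in eight of ten or more of the steps counted. This step's own barriers, 12.5 kcal/mol at B3LYP-D3(BJ)/def2-SVP and 15.4 kcal/mol at ωB97M-V/def2-TZVP, differ by 2.9 kcal/mol; the sum with the median is 15.3 kcal/mol, 0.1 kcal/mol the distance left: within the allowance. The 166 steps counted include this step.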